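`C1CC1[NH2+:5][BH3-:4].[CH2:2]=[O:8]`

A cyclopropyl group sits on N5, and the same atom carries H5 and is bonded to B4. B4 carries H4 beside two further hydrogens. As drawn, N5 bears a formal positive charge and B4 a formal negative charge. The second molecule is formaldehyde: C2 is doubly bonded to O8 and carries two hydrogens of its own. The reaction as drawn is `C1CC1[NH2+:5][BH3-:4].[CH2:2]=[O:8]>>C1CC1[NH:5][BH2:4].[CH3:2][OH:8]`. As drawn, from left to right, this step is a transfer of two hydrogens from an amine borane to a carbonyl group.

Reading the two sides against each other, H5 moves from N5 to O8, and H4 moves from B4 to C2. Two bonds form, H5-O8 and H4-C2, and two break, H5-N5 and B4-H4. C2-O8 drops to a single bond. The nitrogen and the boron stay joined on both sides, and the cyclopropyl group stays on N5 as drawn. What remains open is the height of the barrier, the place of the transition state, and how the four bonds stand to one another on the way.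

Throughout, barriers are counted from the complex of the two partners; unless something else is named they are given in electronic energy, in the gas phase, at B3LYP-D3(BJ)/def2-SVP. Here by bond order is meant the Wiberg bond order in the IAO basis. Take H5 with N5 and O8, and H4 with B4 and C2. 26% into the stretch of the path in which the bonds change, the electronic energy at B3LYP-D3(BJ)/def2-SVP in the gas phase stands at 4.9 kcal/mol above the complex of the two partners; H5-O8 is 1.60 Å long (bond order 0.13), H4-C2 is 1.67 Å long (0.20), H5-N5 is 1.05 Å long (0.75), B4-H4 is 1.27 Å long (0.74).

Where does the transition state lie? The transition state lies at 41% of the stretch of the path in which the bonds change. How far have the bond changes come there? Judged by how far the bond changes have come at the transition state, 35% on average (under 40% early, over 60% late), the transition state is early; the per cent of the stretch says where it lies on the way, which is another measure.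

How high is this transition state? The calculation gives a 6.3 kcal/mol barrier in electronic energy above the complex of the two partners at B3LYP-D3(BJ)/def2-SVP in the gas phase. Beside it stands a 10.7 kcal/mol barrier in electronic energy above the complex of the two partners at ωB97M-V/def2-TZVP//B3LYP-D3(BJ)/def2-SVP in the gas phase.

Do H5-O8 and H5-N5 change together or one after the other? Along the path H5-O8 and H5-N5 change together. Along the path the bonds change in one stage. At which points of the stretch are these two bonds half changed? H5-O8 is half changed at 49% of the stretch of the path in which the bonds change, and H5-N5 is half changed at 50% of that stretch.

How do the two bonds at H4 compare at the transition state? At the transition state, B4-H4 and H4-C2 are about equally far along. At which points of the stretch are they half changed? B4-H4 is half changed at 43% of the stretch of the path in which the bonds change, and H4-C2 is half changed at 44% of that stretch.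

The same four bonds, H5-O8, H4-C2, H5-N5 and B4-H4, come up again at the close of the stretch. 100% into the stretch of the path in which the bonds change, the electronic energy at B3LYP-D3(BJ)/def2-SVP in the gas phase stands at 17.5 kcal/mol below the complex of the two partners; H5-O8 is 0.97 Å long (bond order 0.80), H4-C2 is 1.11 Å long (0.91), H5-N5 is 1.88 Å long (0.07), B4-H4 is 2.05 Å long (0.05). The point at 100% of that stretch is not the path's end: its energy stands 4.1 kcal/mol above the minimum at the product end of the path. The step comes to a -21.6 kcal/mol reaction energy in electronic energy between the minima at the two ends of the path at B3LYP-D3(BJ)/def2-SVP in the gas phase.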